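Take this reaction with me and begin with what sits on each reacting atom: `c1ccc(C[S:3][O:6][CH2:9][C:2]#[CH:8])nc1>>c1ccc(C[S@:3]([CH:8]=[C:2]=[CH2:9])=[O:6])nc1`. On the left, S3 carries a pyridylmethyl group on one side and O6 on the other. O6 is bonded to the methylene carbon C9, C9 is bonded to C2, and C2 holds a triple bond to the terminal carbon C8, which bears one hydrogen. On the right, you find S3 bonded to C8 and holding a double bond to O6, while C8, C2 and C9 make up an allene that ends in a methylene group. What must change? C8-S3 forms and C9-O6 breaks. As drawn, C2-C9 rises to a double bond, and so does O6-S3, while C2-C8 drops from a triple to a double bond. As drawn, from left to right, this step is a [2,3]-sigmatropic rearrangement of a propargylic sulfenate to an allenyl sulfoxide. At the transition state the reacting atoms form a ring of five atoms.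

What would you predict from these structures alone? Here is how a forecaster went about it. The forecaster reasoned that every bond change was part of one closed loop of electrons, so it expected a single transition state with no intermediate and one stage. The forecaster argued that the sulfur-oxygen single bond of the reactant was weak and that the sulfur-oxygen double bond of the product was far more stable. It expected a clearly exothermic step. A step like that should give an early transition state, on the reactant side. The forecaster assumed that the forming and breaking bonds were coupled, so it expected the two to change together. The forecaster reasoned that an easily reached cyclic geometry and a weak carbon-oxygen bond should ease the climb.

Now follow the path from the reactant end. One convention comes in here: unless something else is named, an energy here is an electronic energy at B3LYP-D3(BJ)/def2-SVP in the gas phase, and a barrier is counted from the minimum at the reactant end of the path. The bond orders are of Wiberg's kind, in the IAO basis. Put your finger on C8-S3 and C9-O6: at 27% of the stretch of the path in which the bonds change the electronic energy at B3LYP-D3(BJ)/def2-SVP in the gas phase is 17.8 kcal/mol above the minimum at the reactant end of the path, with C8-S3 at 2.49 Å (bond order 0.21), C9-O6 at 1.55 Å (0.80).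

Where does the transition state lie? The transition state lies at 44% of the stretch of the path in which the bonds change. How high is that saddle? The calculation finds a barrier in electronic energy above the minimum at the reactant end of the path at ωB97M-V/def2-TZVP//B3LYP-D3(BJ)/def2-SVP in the gas phase that comes to 23.9 kcal/mol. Beside it stands a barrier in electronic energy above the minimum at the reactant end of the path at B3LYP-D3(BJ)/def2-SVP in the gas phase that comes to 22.3 kcal/mol. The blind forecast of 17.0 kcal/mol for the barrier in electronic energy above the minimum at the reactant end of the path at B3LYP-D3(BJ)/def2-SVP in the gas phase was 5.3 kcal/mol too low.

How far have the bonds come at that point? The blind forecast that the transition state would be early does not hold: the two forming and breaking bonds have made 48% of their change in bond order at the transition state, on average: by that measure (under 40% early, over 60% late) it is central; where it lies on the way, in per cent of the stretch, is another measure. Do the two bonds change together or one after the other? The blind forecast that the two bonds would change together along the path is left without a verdict here.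

Now look at C8-S3 and C9-O6 again: at 51% of the stretch of the path in which the bonds change the electronic energy at B3LYP-D3(BJ)/def2-SVP in the gas phase is 21.7 kcal/mol above the minimum at the reactant end of the path, with C8-S3 at 2.24 Å (bond order 0.48), C9-O6 at 1.98 Å (0.39). The point at 51% of that stretch is not the path's end: its energy stands 17.5 kcal/mol above the minimum at the product end of the path. The calculation gives the step a reaction energy of 4.2 kcal/mol in electronic energy between the minima at the two ends of the path at B3LYP-D3(BJ)/def2-SVP in the gas phase.

How many stages does the path have? The blind forecast that the path would run in one stage holds: the path has a single stage. A basis as small as def2-SVP describes oxidised sulfur poorly. This step's reaction energy is better taken from ωB97M-V/def2-TZVP, which on the same geometries gives -3.8 kcal/mol. In electronic energy the step is therefore downhill, not uphill.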